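On seeing `O=[C:7]1[CH:4]=[C:8](C(F)(F)F)[C@@H:6]1c1cccnc1>>O=[C:7]=[CH:4]/[C:8](C(F)(F)F)=[CH:6]/c1cccnc1`, the forecaster thought that everything would come down to how easily the ring would unzip. As drawn, from left to right, this step is an electrocyclic ring opening of a cyclobutenone to a vinylketene.

The drawing itself settles the bookkeeping. The reactant holds a four-membered ring with a carbonyl group in it. C7 is the carbonyl carbon. Its ring neighbours are C4, which carries one hydrogen, and C6, which carries one hydrogen and a pyridyl ring. C8 sits between C4 and C6 and carries the trifluoromethyl group. C7-C6 breaks. C8-C6 rises to a double bond, C4-C8 drops to a single bond, and C7-C4 rises to a double bond. On the product side C7 is the central carbon of a ketene with its oxygen still attached, and the pyridyl ring hangs on C6 at the far end of the chain.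

The forecaster expected the pyridyl ring to turn outward as C6 flattened toward an alkene carbon. That turn should let the ring begin to conjugate with the forming C8-C6 double bond. The forecaster reasoned that this would lower the cost of stretching C7-C6. The trifluoromethyl group on C8 was thought to have only a small effect on the barrier. Its pull on electrons might slightly destabilize the ketene end. The forecaster concluded that the barrier would lie a little under that of a cyclobutenone with no substituents. The two ends of the path were thought to lie close in energy, and the forecaster inferred that the transition state should be central. The forecaster pictured C7-C6 stretched past a normal single bond at the transition state and the other bonds partway through their change.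

The calculation locates a saddle point with a single imaginary frequency of 564i cm-1, and the path has a single stage. Start with the bond that breaks. The optimised reactant has a C7-C6 distance of 1.59 Å at the reactant end of the path, and the saddle point has a C7-C6 distance of 2.09 Å at the transition state. The forecast of 2.12 Å for C7-C6 was 0.03 Å too long, which counts as a hit.

For how far the bonds have moved, by bond order is meant the Wiberg bond order in the IAO basis, by charge the IAO charge, at B3LYP-D3(BJ)/def2-SVP. The breaking bond has a C7-C6 bond order of 0.42 at the transition state. The three other bonds that change show a C7-C4 bond order of 1.28, a C8-C6 bond order of 1.23 and a C4-C8 bond order of 1.48. C7-C6 has covered 56% of the way to its product bond order. The blind forecast that the transition state would be central holds: the saddle point is central.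

The two atoms of the breaking bond are worth a glance as well. They start with 0.38 e on C7 at the reactant end of the path and -0.16 e on C6. The transition state then has 0.40 e on C7 at the transition state and -0.21 e on C6.

Now for the energy. The level is ωB97M-V/def2-TZVP//B3LYP-D3(BJ)/def2-SVP in the gas phase and the energies are given in electronic energy, unless something else is named; a barrier is counted from the minimum at the reactant end of the path. The opening itself comes with a reaction energy of -2.2 kcal/mol in electronic energy between the minima at the two ends of the path at ωB97M-V/def2-TZVP//B3LYP-D3(BJ)/def2-SVP in the gas phase. Solvent is the next thing a bench chemist asks about. Going from the gas phase to the SMD (solvation model based on density) continuum model of toluene at B3LYP-D3(BJ)/def2-SVP, in electronic energy, raises the barrier, counted from the reactant at its lowest located minimum, by 1.2 kcal/mol. Going from the gas phase to the SMD (solvation model based on density) continuum model of acetonitrile at B3LYP-D3(BJ)/def2-SVP, in electronic energy, raises the barrier, counted from the reactant at its lowest located minimum, by 2.0 kcal/mol. That leaves the height of the barrier across the functionals. Keeping the structures of the saddle point and of the minima on both sides as B3LYP-D3(BJ)/def2-SVP gave them, the barrier in electronic energy above the minimum at the reactant end of the path in the gas phase is 19.5 kcal/mol at B3LYP-D3(BJ)/def2-SVP, 18.8 kcal/mol at B3LYP-D3(BJ)/def2-TZVP, 23.2 kcal/mol at M06-2X/6-311+G(d,p), 23.0 kcal/mol at M06-2X/def2-TZVP and 24.6 kcal/mol at ωB97M-V/def2-TZVP. The blind forecast of 27.0 kcal/mol for the barrier in electronic energy above the minimum at the reactant end of the path at ωB97M-V/def2-TZVP//B3LYP-D3(BJ)/def2-SVP in the gas phase was 2.4 kcal/mol too high.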